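In the step `CC(C)(C)[C:10]1=[CH:8][C@@H:1]2[O:11][C:3](=O)[C@@:6]1(C(F)(F)F)[CH:9]=[CH:2]2>>O=[C:3]=[O:11].CC(C)(C)[c:10]1[c:6](C(F)(F)F)[cH:9][cH:2][cH:1][cH:8]1`, the reactant is a bicycle with two bridgeheads, C6 and C1. C6 carries a trifluoromethyl group, and its neighbour C10 bears a tert-butyl group. C1 carries a hydrogen atom, and its neighbour C8 carries another. The bridge from C6 to C1 that holds the carbonyl carbon C3 and the ring oxygen O11 is an ester group.

The step drawn here, read from left to right, is a retro-Diels-Alder loss of carbon dioxide from the bicyclic adduct of a 2-pyrone and an alkyne.

Which bonds must go? C6-C3 and C1-O11 break, so the ester bridge leaves as carbon dioxide, and O11-C3 rises to a double bond. The carbon ring that remains is a benzene ring, with the tert-butyl and trifluoromethyl groups on the neighbouring atoms C10 and C6.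

How high does the saddle point of this step lie, and how far does that number differ from one level to another? The saddle point and the minima on both sides were optimised at B3LYP-D3(BJ)/def2-SVP, and each other level is a single point on those geometries. Barriers are counted from the reactant at its lowest located minimum; unless something else is named they are given in electronic energy, in the gas phase, at B3LYP-D3(BJ)/def2-SVP. The calculation gives a barrier in electronic energy above the reactant at its lowest located minimum at B3LYP-D3(BJ)/def2-SVP in the gas phase that comes to 14.2 kcal/mol. For the whole step, from the bicycle to the two products, there is a reaction energy of -46.2 kcal/mol in electronic energy between the separate, relaxed molecules of the two sides at B3LYP-D3(BJ)/def2-SVP in the gas phase.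

What happens when the dispersion term is taken away and the basis set stays? That level yields a barrier in electronic energy above the reactant at its lowest located minimum at B3LYP/def2-SVP//B3LYP-D3(BJ)/def2-SVP in the gas phase that comes to 14.8 kcal/mol. The whole step comes out with a reaction energy of -53.0 kcal/mol in electronic energy between the separate, relaxed molecules of the two sides at B3LYP/def2-SVP//B3LYP-D3(BJ)/def2-SVP in the gas phase. At B3LYP-D3(BJ)/def2-SVP, in electronic energy, the D3(BJ) dispersion term moves the barrier, counted from the reactant at its lowest located minimum, by 0.6 kcal/mol, which counts as about the same.

Now the dispersion term stays and the basis set is exchanged. The single point on the saddle point and the minima gives a barrier in electronic energy above the reactant at its lowest located minimum at B3LYP-D3(BJ)/6-31G(d)//B3LYP-D3(BJ)/def2-SVP in the gas phase that comes to 13.6 kcal/mol. The whole step carries a reaction energy of -44.8 kcal/mol in electronic energy between the separate, relaxed molecules of the two sides at B3LYP-D3(BJ)/6-31G(d)//B3LYP-D3(BJ)/def2-SVP in the gas phase. Set against B3LYP-D3(BJ)/def2-SVP, B3LYP-D3(BJ)/6-31G(d)//B3LYP-D3(BJ)/def2-SVP moves the barrier, counted from the reactant at its lowest located minimum, by 0.6 kcal/mol, which counts as about the same, both in electronic energy in the gas phase.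

One level remains, and it exchanges the functional and the basis set at once. What does it give on these geometries? The computed result is a barrier in electronic energy above the reactant at its lowest located minimum at M06-2X/6-311+G(d,p)//B3LYP-D3(BJ)/def2-SVP in the gas phase that comes to 19.1 kcal/mol. For the whole step it has a reaction energy of -43.6 kcal/mol in electronic energy between the separate, relaxed molecules of the two sides at M06-2X/6-311+G(d,p)//B3LYP-D3(BJ)/def2-SVP in the gas phase. Set against B3LYP-D3(BJ)/def2-SVP, M06-2X/6-311+G(d,p)//B3LYP-D3(BJ)/def2-SVP raises the barrier, counted from the reactant at its lowest located minimum, by 4.9 kcal/mol, both in electronic energy in the gas phase.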